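`CN(C)C(=O)[c:11]1[n:6][n:7][cH:4][n:3][n:5]1.[CH:8]#[CH:2]`

Let us start with what sits on the reacting atoms. C11 carries the dimethylamide group and C4 carries one hydrogen. Each of the two stands between two ring nitrogens: N5 and N6 flank C11, and N3 and N7 flank C4. The partner has a hydrogen on each of C8 and C2. We write the step out in full: `CN(C)C(=O)[c:11]1[n:6][n:7][cH:4][n:3][n:5]1.[CH:8]#[CH:2]>>CN(C)C(=O)[C@@:11]12[N:6]=[N:7][C@@H:4]([N:3]=[N:5]1)[CH:2]=[CH:8]2`.

The step drawn here, read from left to right, is a Diels-Alder reaction of an azine with an alkyne.

Two bonds form, C11-C8 and C4-C2, and in the drawn product N5-N3 and N6-N7 each rise to a double bond, while C8-C2 drops from a triple to a double bond and the ring C-N bonds end as single bonds. What should we look for? The forecaster reasoned that the ring would take electron density from the alkyne. It thought the dimethylamide group on C11 would help that flow. It judged that the alkyne would be a poor partner for the ring. The forecaster reasoned that the dimethylamide group would get in the way of C8 at C11, while C4 would stay open to C2. It argued that C4 would be the better acceptor of the incoming alkyne carbon. From this it expected C4-C2 to change before C11-C8. A central transition state was expected, with both new bonds partly formed. The forecaster concluded that everything would happen in one stage.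

Now we follow the path from the reactant end. Here the level is B3LYP-D3(BJ)/def2-SVP in the gas phase, energies are told in electronic energy and a barrier is measured from the complex of the two partners, save where something else is named. By bond order is meant the Wiberg bond order in the IAO basis. Our eye stays on C11-C8 and C4-C2. 24% of the way along the stretch of the path in which the bonds change, the electronic energy at B3LYP-D3(BJ)/def2-SVP in the gas phase lies 12.4 kcal/mol above the complex of the two partners; C11-C8 measures 2.39 Å (bond order 0.14), C4-C2 measures 2.38 Å (0.15).

How many stages does the path pass through? The blind forecast that the path would run in one stage holds: the path runs in one stage. Where along the stretch does the transition state lie? 43% of the stretch of the path in which the bonds change lies before the transition state. The blind forecast that the transition state would be central does not hold: judged by how far the bond changes have come at the transition state, 30% on average (under 40% early, over 60% late), the transition state is early; the per cent of the stretch says where it lies on the way, which is another measure.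

And how high is that pass? The calculation gives a barrier of 18.2 kcal/mol above the complex of the two partners, in electronic energy at ωB97M-V/def2-TZVP//B3LYP-D3(BJ)/def2-SVP in the gas phase. The path's own barrier comes out at a barrier of 15.6 kcal/mol above the complex of the two partners, in electronic energy at B3LYP-D3(BJ)/def2-SVP in the gas phase. The blind forecast of 22.0 kcal/mol for the barrier in electronic energy above the complex of the two partners at B3LYP-D3(BJ)/def2-SVP in the gas phase lies 6.4 kcal/mol over the calculated value.

Do C4-C2 and C11-C8 change together, or one after the other? At the transition state, C4-C2 and C11-C8 are about equally far along. C11-C8 has made half of its change by 59% of the stretch of the path in which the bonds change, and C4-C2 has made half of its change by 56% of that stretch. On the sequence, the blind forecast that C4-C2 would change before C11-C8 along the path stays open: the calculation does not settle it.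

Beyond the transition state we return to C11-C8 and C4-C2. 96% of the way along the stretch of the path in which the bonds change, the electronic energy at B3LYP-D3(BJ)/def2-SVP in the gas phase lies 31.6 kcal/mol below the complex of the two partners; C11-C8 measures 1.62 Å (bond order 0.94), C4-C2 measures 1.57 Å (0.97). The path goes on beyond the point at 96% of that stretch: the energy there is still 7.6 kcal/mol above the minimum at the product end of the path. The step has a -39.2 kcal/mol reaction energy between the minima at the two ends of the path, in electronic energy at B3LYP-D3(BJ)/def2-SVP in the gas phase.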